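Notes to self on `C=[C:1]([CH2:2]C)[CH:7](C)[CH:5]=O>>C=[C:1]=[CH:7]C.C[CH2:2][CH:5]=O`. Read the drawing before anything else. C1 is an alkene carbon: it carries a terminal methylene group by a double bond, the ethyl group through C2, and C7. C7 is a saturated carbon with a methyl group and the aldehyde carbon C5 on it. C5 bears the oxygen and one hydrogen. C2 is the methylene of the ethyl group.

Now the products: `C=[C:1]=[CH:7]C` and `C[CH2:2][CH:5]=O`. In the first, C1 sits between two double bonds, one to the old methylene and one to C7. In the second, the ethyl group is attached to the aldehyde carbon. Two bonds break and one forms. C2-C1 breaks, C7-C5 breaks, and C2-C5 forms. C7-C1 rises to a double bond. The four labelled atoms C1, C2, C5 and C7 make a ring of four at the saddle point, and all four are carbon.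

What would one expect from the drawings alone? The forecaster reasoned that an alkyl shift within a four-membered ring of carbons is electronically unfavourable, so the barrier should be very high. It reasoned that the aldehyde oxygen could take up some electron density at C5, and that the methyl group on C7 should help the developing allene carbon, but it thought neither would compensate. For the geometry, the forecaster mistook cleavage of C7-C5, which in fact costs energy, for the driving force, and so argued that this bond should be well advanced at the saddle point. The forecaster pictured the ring geometry keeping C2 and C5 apart, so that the new bond would be long. It therefore expected C7-C5 to have moved further from its reactant value than C2-C5.

On to the saddle point itself, distances to begin with. The calculation gives C2-C5 at 1.92 Å and C7-C5 at 1.67 Å and C2-C1 at 2.40 Å at the transition state. On the new bond: the forecast of 2.25 Å for C2-C5 is 0.33 Å longer than the calculated value. On the aldehyde bond: the forecast of 2.10 Å for C7-C5 is 0.43 Å longer than the calculated value.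

Distances alone do not say how far a bond has changed, so I need bond orders; by bond order is meant the Wiberg bond order in the IAO basis, by charge the IAO charge, at B3LYP-D3(BJ)/def2-SVP on the data set's geometries. The calculation gives C2-C5 with a bond order of 0.56 at the transition state, C7-C5 with a bond order of 0.70 and C2-C1 with a bond order of 0.23. The fourth side of the ring shows C7-C1 with a bond order of 1.21. As shares of the whole change: C2-C5 has made 56% of its change in bond order, and C7-C5 has made 28% of its change in bond order. For the ethyl bond to the alkene carbon, C2-C1 has made 77% of its change in bond order. On the two bonds at C5: the blind forecast that C7-C5 would be further along than C2-C5 at the transition state does not hold: at the transition state, C2-C5 is further along than C7-C5. On the two breaking bonds: C2-C1 is further along than C7-C5 at the transition state. For the ring as a whole, on average the three forming and breaking bonds stand at 54% of their change in bond order at the transition state, and the transition state is central.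

Where does the charge sit in this ring? The migrating carbon and the carbon that receives it carry -0.32 e on C2 at the transition state and 0.21 e on C5. The other two ring atoms carry -0.17 e on C7 and 0.15 e on C1.

Only now the energies, and a note on conventions for later: energies are given in electronic energy at B3LYP-D3/TZVP in the gas phase, unless something else is named, and a barrier is counted from the reactant as the data set optimised it on its own. Bond orders and charges are ours, at B3LYP-D3(BJ)/def2-SVP on the geometries of the RGD1 data set; the energies are that set's own, at B3LYP-D3/TZVP; the set assigned the saddle point to this reaction with a trained classifier, and it reports no path followed from it at a DFT level. How high is the barrier? The calculation gives a barrier of 99.8 kcal/mol in electronic energy at B3LYP-D3/TZVP in the gas phase (above the reactant as the data set optimised it on its own). On that number: the blind forecast of 68.0 kcal/mol for the barrier in electronic energy at B3LYP-D3/TZVP in the gas phase (above the reactant as the data set optimised it on its own) lies 31.8 kcal/mol under the calculated value. Comparing the two sides, the calculation gives a reaction energy in electronic energy at B3LYP-D3/TZVP in the gas phase (between the molecules of the two sides, each as the data set optimised it on its own) that comes to 29.3 kcal/mol. For the way back, allene plus aldehyde to the branched aldehyde, it gives a reverse barrier in electronic energy at B3LYP-D3/TZVP in the gas phase (above the separate products, each as the data set optimised it on its own) that comes to 70.5 kcal/mol.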